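`[CH:7]#[N+:3][O-:9].CC(C)N(C)[C:4]#[N:2]`

I have two bonds to make, C7-N2 and O9-C4, in this reaction: `[CH:7]#[N+:3][O-:9].CC(C)N(C)[C:4]#[N:2]>>CC(C)N(C)[c:4]1[o:9][n:3][cH:7][n:2]1`. Nothing has to break outright. I start on the left side. In `[CH:7]#[N+:3][O-:9]`, C7 holds one hydrogen and a triple bond to N3. N3 carries a formal plus charge, and O9, joined to N3, carries a formal minus charge. In `CC(C)N(C)[C:4]#[N:2]`, C4 has a triple bond to N2 and a single bond to a nitrogen bearing a methyl group and an isopropyl group. N2 has no other neighbour.

Now the right side. `CC(C)N(C)[c:4]1[o:9][n:3][cH:7][n:2]1` is a ring of five atoms: C4, O9, N3, C7 and N2. I read it around: C4 to O9, O9 to N3, N3 to C7, C7 to N2, N2 back to C4. C7 is joined to N2 and O9 to C4, so the ring closes through both new bonds. The ring keeps N3-O9, C7-N3 and N2-C4 as ring bonds. The nitrogen with its two alkyl groups stays on C4. As drawn, from left to right, this step is a 1,3-dipolar cycloaddition of a nitrile oxide to a nitrile.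

That settles the bookkeeping. Now I need numbers, so I fix the terms. What follows is electronic energy at B3LYP-D3(BJ)/def2-SVP in the gas phase wherever nothing else is named, with each barrier counted from the complex of the two partners. Bond orders are Wiberg bond orders in the IAO basis.

Where does the transition state lie? The transition state comes at 22% of the stretch of the path in which the bonds change. How high is that saddle point? The calculation finds a barrier in electronic energy above the complex of the two partners at B3LYP-D3(BJ)/def2-SVP in the gas phase that comes to 17.7 kcal/mol. Right beside it stands a barrier in electronic energy above the complex of the two partners at ωB97M-V/def2-TZVP//B3LYP-D3(BJ)/def2-SVP in the gas phase that comes to 20.1 kcal/mol. How far have the two forming bonds moved at that saddle point? The two forming bonds have made 20% of their change in bond order at the transition state, on average: by that measure (under 40% early, over 60% late) it is early; where it lies on the way, in per cent of the stretch, is another measure.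

Now I keep my eyes on C7 and N2, and on O9 and C4. At 25% of the stretch of the path in which the bonds change the electronic energy at B3LYP-D3(BJ)/def2-SVP in the gas phase is 17.4 kcal/mol above the complex of the two partners, with C7-N2 at 1.93 Å (bond order 0.40), O9-C4 at 2.49 Å (0.17). Do the two new bonds change together or one after the other? Along the path O9-C4 lags behind C7-N2. The path runs in one stage. Where does each bond reach the middle of its change? C7-N2 reaches half of its change at 35% of the stretch of the path in which the bonds change, and O9-C4 reaches half of its change at 66% of that stretch.

Then I check C7-N2 and O9-C4 once more. At 100% of the stretch of the path in which the bonds change the electronic energy at B3LYP-D3(BJ)/def2-SVP in the gas phase is 44.8 kcal/mol below the complex of the two partners, with C7-N2 at 1.38 Å (bond order 1.23), O9-C4 at 1.44 Å (1.03). The point at 100% of that stretch is not the path's end: its energy stands 10.9 kcal/mol above the minimum at the product end of the path. The calculation gives a reaction energy in electronic energy between the minima at the two ends of the path at B3LYP-D3(BJ)/def2-SVP in the gas phase that comes to -55.7 kcal/mol.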